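Student: How high is the barrier for opening this sulfur ring, and what carries over to a next step?

Tutor: Start with the drawing, `C[C:5]1(C)[CH:9]=[C:6](Oc2ccccc2)[CH:3]=[CH:1][S:4]1>>C[C:5](C)=[CH:9]/[C:6](Oc1ccccc1)=[CH:3]\[CH:1]=[S:4]`. C5 carries two methyl groups and no hydrogen. S4, its partner in the reacting bond, bears nothing beyond its two ring neighbours, C5 and C1. Next to C5 stands C9, with one hydrogen, and next to C9 stands C6, which bears a phenoxy group through its oxygen. C3 and C1 each bear one hydrogen. The reactant is a six-membered ring of one sulfur and five carbons, with two double bonds, C9-C6 and C3-C1, joined by the single bond C6-C3. As drawn, from left to right, this step is a six-electron ring opening of a 2H-thiopyran, in which the bond from sulfur to the saturated ring carbon breaks, to an open-chain thiocarbonyl compound with a cis middle double bond.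

Now take the bonds one at a time. S4-C5 is the only bond that breaks, and no bond forms between atoms that were apart. The other five ring bonds each change as drawn: C5-C9 rises to a double bond, C9-C6 drops to a single bond, C6-C3 rises to a double bond, C3-C1 drops to a single bond, and S4-C1 rises to a double bond. What is new in the product is an open chain of three double bonds alternating with two single bonds. S4 now ends that chain, bonded to C1 alone, and C5 ends it at the other side as an alkene carbon bearing its two methyl groups.

Electronic energies in the gas phase, barriers from the reactant at its lowest located minimum; both levels on geometries from B3LYP-D3(BJ)/def2-SVP. The barrier of this step: 19.0 kcal/mol at B3LYP-D3(BJ)/def2-SVP; 27.3 kcal/mol at ωB97M-V/def2-TZVP; the move, +8.3 kcal/mol. In its class the 290 steps computed alike have a median move of +8.0 kcal/mol; eight of ten moves range from +7.2 kcal/mol to +8.5 kcal/mol: this step lies inside that span. What carries over to a next step computed alike is the barrier at B3LYP-D3(BJ)/def2-SVP plus the class's median, with an allowance of 0.8 kcal/mol, as an estimate of the barrier at ωB97M-V/def2-TZVP: among the steps counted the allowance covered eight of ten or more. Left as they are, this step's two barriers are 8.3 kcal/mol apart; the sum with the median, 27.0 kcal/mol, is 0.3 kcal/mol off, within the allowance. This step is itself among the 290 steps counted.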